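What has to be known before anything else is what the drawing holds: `CC(C)O[C:9]1=[C:1](C(F)(F)F)[CH2:5][N:3]=[N:7][CH2:2]1>>CC(C)O[C:9]([C:1](C(F)(F)F)=[CH2:5])=[CH2:2].[N:3]#[N:7]`. As drawn, from left to right, this step is a retro-Diels-Alder loss of dinitrogen from a 3,6-dihydropyridazine to a diene. The six-membered ring carries a carbon-carbon double bond between C9 and C1 and a nitrogen-nitrogen double bond between N3 and N7. C9 bears the isopropoxy group and C1 the trifluoromethyl group. The methylene carbon C2 links C9 to N7, and the methylene carbon C5 links C1 to N3. As drawn, C5-N3 and C2-N7 break, C5-C1 and C9-C2 rise to double bonds, C1-C9 drops to a single bond, and N3 and N7 leave as dinitrogen.

The forecaster reasoned at first sight that the ring should split at both carbon-nitrogen bonds at once. It reasoned that the loss of dinitrogen would supply a strong driving force, so the breaking bonds should not need to stretch to extreme lengths. The forecaster expected the two substituents to make those bonds unequal. The isopropoxy group on C9 was thought to favour developing allylic character at C2. The forecaster argued that the trifluoromethyl group on C1 would make C5 a less willing partner in bond loosening. C2-N7 should therefore stand clearly longer than C5-N3 at the transition state, with both stretched beyond a normal single bond and neither gone. How high should the barrier be? The forecaster judged that a cyclic six-electron transition state would limit the cost, and that each substituent would lower it a little. The forecaster pictured the breaking bonds as partly broken and the nitrogen-nitrogen bond as still short of a triple bond, and it concluded that the transition state should be central.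

What has to be established next is the height of the climb. The level is ωB97M-V/def2-TZVP//B3LYP-D3(BJ)/def2-SVP in the gas phase and the energies are given in electronic energy, unless something else is named; a barrier is counted from the reactant at its lowest located minimum. For this step the calculation arrives at a barrier in electronic energy above the reactant at its lowest located minimum at ωB97M-V/def2-TZVP//B3LYP-D3(BJ)/def2-SVP in the gas phase that comes to 13.1 kcal/mol. The blind forecast of 32.0 kcal/mol for the barrier in electronic energy above the reactant at its lowest located minimum at ωB97M-V/def2-TZVP//B3LYP-D3(BJ)/def2-SVP in the gas phase was 18.9 kcal/mol too high. And what lies at the end of the path? The diene and dinitrogen stand at a reaction energy in electronic energy between the separate, relaxed molecules of the two sides at ωB97M-V/def2-TZVP//B3LYP-D3(BJ)/def2-SVP in the gas phase that comes to -38.3 kcal/mol.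

Is the saddle point a genuine one, and what moves in it? The optimised structure has a single imaginary frequency of 519i cm-1. Along the path the bonds change in one stage. Which motions make up that mode? C5-N3 makes up 45% of the stretching of the two breaking bonds in the imaginary mode, and C2-N7 makes up 55% of the stretching of the two breaking bonds in the imaginary mode.

Now each breaking bond, one at a time. The ring starts with C5-N3 at 1.50 Å at the reactant end of the path, and the saddle point holds C5-N3 at 1.74 Å at the transition state. The forecast of 2.05 Å for C5-N3 was 0.31 Å too long. The bond on the other side of the ring starts with C2-N7 at 1.51 Å at the reactant end of the path, and the saddle point then holds C2-N7 at 1.91 Å at the transition state. The forecast of 2.20 Å for C2-N7 was 0.29 Å too long.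

Distances alone say nothing about the electrons, so bonding is the next thing to ask about. The charges are IAO charges and the bond orders are of Wiberg's kind, in the IAO basis, at B3LYP-D3(BJ)/def2-SVP. What remains of the breaking bonds? The structure has a bond order of 0.65 for C5-N3 at the transition state and a bond order of 0.56 for C2-N7. What of the carbon skeleton? There the calculation places a bond order of 1.24 for C5-C1, a bond order of 1.26 for C9-C2 and a bond order of 1.42 for C1-C9. Between the two nitrogens stands a bond order of 2.34 for N7-N3.

Where does the charge sit on the way? The methylene carbon on the N7 side has C2 with a charge of -0.21 e at the reactant end of the path, and then C2 with a charge of -0.28 e at the transition state. The nitrogen bonded to it has N7 with a charge of -0.10 e at the reactant end of the path, and then N7 with a charge of -0.06 e at the transition state.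

How far along the path does the saddle point stand? C5-N3 has covered 32% of the way to its product bond order, and C2-N7 has covered 42% of the way to its product bond order. On average the two breaking bonds stand at 37% of their change in bond order. The step has a synchronicity of 0.87 at the transition state. The blind forecast that the transition state would be central does not hold: this is an early transition state.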